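Student: How far apart do the two calculations put the barrier of this step, and what can I take from that to the next step of its kind?

Tutor: Start with the drawing, where nitrogen groups sit on the reacting carbons: `[H]/N=[C:7](/N/[CH:5]=[C:8](\C)N)[NH2:4]>>[H]/N=[C:7]1/N[C@H:5]1[C:8](C)(N)[NH2:4]`. Sorted by what happens to the bonds, this step stands with steps that start from one molecule, from two public data sets, recomputed alike, in which likewise a carbon-carbon bond forms, a carbon-nitrogen bond forms, a carbon-nitrogen bond breaks and a carbon-carbon double bond becomes a single bond. The sorting looks at the changing bonds and at which of them share an atom, at nothing beyond in the molecule; the members hold up to 10 non-hydrogen atoms.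

The reactant is an open chain. C7 bears three nitrogens: the amino nitrogen N4, an imino group, and a nitrogen with one hydrogen that links C7 to C5. C5 carries one hydrogen and is double-bonded to C8, and C8 bears a methyl group and a second amino group. Four bonds change. C7-C5 forms and C8-N4 forms. C7-N4 breaks, and C8-C5 drops to a single bond. At the saddle point the reacting atoms C7, C5, C8 and N4 form a ring of four atoms.

New in the product is a three-membered ring of C7, C5 and the linking nitrogen. C7 now bears the ring bond to C5 in place of N4. C5 is a stereocentre as drawn, with C8 outside the ring. C8 is now a saturated carbon with two amino groups on it.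

Electronic energies in the gas phase, barriers from the minimum at the reactant end of the path; both levels on geometries from B3LYP-D3(BJ)/def2-SVP. -1.1 kcal/mol: by so much this step's barrier moves from B3LYP-D3(BJ)/def2-SVP, 85.3 kcal/mol, to ωB97M-V/def2-TZVP, 84.2 kcal/mol. Among the 182 steps of its class computed alike the median move is -1.7 kcal/mol; between -3.8 kcal/mol and +2.4 kcal/mol lie eight of ten: this step lies inside that span. Here the allowance outweighs the class's median move, -1.7 kcal/mol; for a next step of this class computed alike, add the class's median to its barrier at B3LYP-D3(BJ)/def2-SVP and allow 4.1 kcal/mol either way for the barrier at ωB97M-V/def2-TZVP: of the steps counted, eight of ten or more bear that out. This step's own barriers, 85.3 kcal/mol at B3LYP-D3(BJ)/def2-SVP and 84.2 kcal/mol at ωB97M-V/def2-TZVP, differ by 1.1 kcal/mol; the sum with the median, 83.6 kcal/mol, is 0.6 kcal/mol off, within the allowance. This step belongs to the 182 steps counted.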